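`C[C:7]1=[C:1](c2ccc(C#N)cc2)[CH2:4]O[CH2:6]1>>C[c:7]1[c:1](-c2ccc(C#N)cc2)[cH:4]o[cH:6]1.[H][H]`

`C[C:7]1=[C:1](Oc2ccccc2)[CH2:4]O[CH2:6]1>>C[c:7]1[c:1](Oc2ccccc2)[cH:4]o[cH:6]1.[H][H]`

Taken from left to right as drawn, the one reaction is a loss of dihydrogen from a five-membered ring (a 1,4-elimination across the ring) and so is the other.

In both reactions the left-hand side is a single molecule: a five-membered ring made of C1, C7, C6, C4 and one oxygen, with that oxygen between C6 and C4. C4 bears H4, C6 bears H6, and C1-C7 is the double bond of the ring as drawn. The right-hand side of each reaction holds two molecules: a furan ring and dihydrogen. The bond H4-H6 is new on the right-hand side, and the bonds H4-C4 and C6-H6 are gone. Within the ring as drawn, C4-C1 rises to a double bond, C7-C6 rises to a double bond, and C1-C7 drops to a single bond. The two members differ in the group on C1. In the 4-cyanophenyl member that group is a benzene ring joined to C1 by a carbon-carbon bond, with the cyano group in the para position. In the phenoxy member it is a phenyl ring joined to C1 through an oxygen atom. On both sides of each reaction the group stands on C1, an atom of the ring bonds C4-C1 and C1-C7, and next to C4, the carbon of the broken H4-C4 bond. C7 separates it from C6, the carbon of the broken C6-H6 bond.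

One definition serves both members: right-hand side less left-hand side, taken between the separate, relaxed molecules of the two sides; neither kind of energy has structures of its own: structures and harmonic frequencies are those of B3LYP-D3(BJ)/def2-SVP; neither the level nor the medium changes: each number is a reaction energy at B3LYP-D3(BJ)/def2-SVP in the gas phase; reaction energies are ranked with their signs, the more negative being the lower, and not ranked at 1.0 kcal/mol or less apart; in the zero-point-corrected energy each molecule's electronic energy is raised by the zero-point energy of its harmonic vibrations. In electronic energy the 4-cyanophenyl member shows a reaction energy of 14.2 kcal/mol, the phenoxy member one of 15.5 kcal/mol; the difference comes to 1.3 kcal/mol, and the lower value belongs to the 4-cyanophenyl member. The 4-cyanophenyl member has a reaction energy of 6.6 kcal/mol in the zero-point-corrected energy, the phenoxy member one of 7.8 kcal/mol; the two differ by 1.2 kcal/mol, with the 4-cyanophenyl member the lower. The difference, the phenoxy member's reaction energy less the 4-cyanophenyl member's, is itself a reaction energy: that of a formal exchange, the phenoxy member's reaction run forwards and the 4-cyanophenyl member's run backwards. As the kind of energy changes, the 4-cyanophenyl member's reaction energy shifts by -7.6 kcal/mol, the phenoxy member's by -7.7 kcal/mol; with its sign, the difference is +1.3 kcal/mol before and +1.2 kcal/mol after the change, 0.1 kcal/mol apart. In this class, where 213 pairs of 178 reactions are counted, a pair's difference changes by a median of 0.1 kcal/mol, against 7.7 kcal/mol for a reaction energy alone, both as sizes; in eight pairs out of ten the change is 0.1 kcal/mol or less; a lower member is named in electronic energy in 88 pairs; in the zero-point-corrected energy that member stays lower in 80, gives way in none, and the call is too close in 8; this pair is part of that count. For one more pair from the class, the difference in electronic energy serves as the estimate in the zero-point-corrected energy, to within 0.1 kcal/mol eight times out of ten; of the 88 ranked pairs the ranking survives in 80; the 0.1 kcal/mol of a difference compares with 7.7 kcal/mol for a reaction energy on its own: at least double; agreement between the two settings is counted; the accuracy of the harmonic treatment is a separate matter. Held against that rule, this pair's difference changes by 0.1 kcal/mol, within the rule's 0.1 kcal/mol; and the 4-cyanophenyl member keeps the lower reaction energy from electronic energy to the zero-point-corrected energy.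

How often such an estimate holds was counted on some computed cases of the class; for further cases it may hold less often.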